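Both paths start from the same two molecules: the diene `CO[C:6]([C:8](C)=[CH2:3])=[CH2:4]` and formaldehyde, `[CH2:7]=[O:1]`. In the diene, C6 carries the methoxy group, C8 carries the methyl group, and C3 and C4 are the two methylene ends. Either way the product is a six-membered ring holding one oxygen, with the methoxy group and the methyl group on the two carbons of its ring double bond. The two products are isomers, and a synthetic chemist wants to know which ring this pair of molecules is heading for.

Much is common ground. In both paths, C6-C8 rises to a double bond, while C3-C8, C4-C6 and C7-O1 drop to single bonds. Each path makes two new bonds in the same step, one carbon-carbon and one carbon-oxygen. Neither the methoxy group nor the methyl group appears among the bonds that change.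

The fork lies in which end of the diene meets which end of formaldehyde. On path 1, C3-C7 forms and C4-O1 forms: `CO[C:6]([C:8](C)=[CH2:3])=[CH2:4].[CH2:7]=[O:1]>>CO[C:6]1=[C:8](C)[CH2:3][CH2:7][O:1][CH2:4]1`. On path 2, C4-C7 forms and C3-O1 forms: `CO[C:6]([C:8](C)=[CH2:3])=[CH2:4].[CH2:7]=[O:1]>>CO[C:6]1=[C:8](C)[CH2:3][O:1][CH2:7][CH2:4]1`. Path 1 bonds the ring oxygen to the methylene attached to the methoxy carbon, and path 2 bonds it to the methylene attached to the methyl carbon.

Three questions are open. How far have the new bonds come at each transition state? How high is each barrier from the shared starting point? And where do the two transition states differ?

Take the geometry to begin with. For the atoms and bonds at these saddle points, the charges are IAO charges and the bond orders are of Wiberg's kind, in the IAO basis, at B3LYP-D3(BJ)/def2-SVP. On path 1 the optimised structure has 1.92 Å for C3-C7 and 2.15 Å for C4-O1 at the transition state of path 1. Path 2 brings 1.90 Å for C4-C7 and 2.21 Å for C3-O1 at the transition state of path 2.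

How high do these two structures lie? The level is ωB97M-V/def2-TZVP//B3LYP-D3(BJ)/def2-SVP in the gas phase and the energies are given in electronic energy, unless something else is named; a barrier is counted from the separated molecules. Between the two paths, going from path 1 to path 2 lowers the barrier in electronic energy above the separated molecules at ωB97M-V/def2-TZVP//B3LYP-D3(BJ)/def2-SVP in the gas phase by 4.4 kcal/mol, from 25.5 kcal/mol to 21.1 kcal/mol. Path 2 is favoured over path 1, of the paths computed.

Now to what sets the two transition states apart. Where does each stand along its path? The transition state is central in both paths. Which of the two new bonds has come further in each? C3-C7 is further along than C4-O1 at the transition state of path 1, and C4-C7 is further along than C3-O1 at the transition state of path 2.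

Next, the two atoms of formaldehyde, which are the same pair on both paths. For the carbon, the charge on C7 at the transition state of path 1, 0.03 e, and that at the transition state of path 2, 0.05 e, are about the same. For the oxygen, the charge on O1 at the transition state of path 2, -0.49 e, is more negative than that at the transition state of path 1, -0.46 e.

What do the diene ends carry? Path 1 shows a charge of -0.27 e on C3 at the transition state of path 1 and a charge of -0.22 e on C4. Path 2 shows a charge of -0.34 e on C4 at the transition state of path 2 and a charge of -0.16 e on C3.

The two rings differ in where the oxygen stands relative to the methoxy carbon and the methyl carbon. What do the products come to in energy? The reaction energy in electronic energy between the separate, relaxed molecules of the two sides at ωB97M-V/def2-TZVP//B3LYP-D3(BJ)/def2-SVP in the gas phase on path 1, -27.4 kcal/mol, is higher than that on path 2, -28.8 kcal/mol.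

Last comes one further pair of barriers. The barrier in electronic energy above the separated molecules at B3LYP-D3(BJ)/def2-SVP in the gas phase on path 1, 19.3 kcal/mol, is higher than that on path 2, 15.3 kcal/mol.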